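In `CC(=O)[C:2]#[N+:3][O-:9].CC(C)N(C)[C:4]#[N:5]>>CC(=O)[c:2]1[n:3][o:9][c:4](N(C)C(C)C)[n:5]1` an acetyl group sits on C2, and a nitrogen bearing a methyl group and an isopropyl group sits on C4. The step drawn here, read from left to right, is a 1,3-dipolar cycloaddition of a nitrile oxide to a nitrile.

What is each molecule? The left-hand molecule is the nitrile oxide. C2 is triple-bonded to N3, N3 carries the formal positive charge, and O9, bonded to N3 alone, carries the formal negative charge. The carbonyl carbon of the acetyl group is bonded directly to C2. The right-hand molecule is the nitrile. C4 is triple-bonded to N5, N5 is a terminal atom with no substituent, and the amino nitrogen is bonded directly to C4. That nitrogen has three carbon neighbours: C4, the methyl carbon and a carbon of the isopropyl group.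

Which atoms meet? The two ends of the nitrile oxide, C2 and O9, meet the two atoms of the cyano group. C2 pairs with N5, and O9 pairs with C4. Two bonds form, C2-N5 and O9-C4. At the saddle point the reacting atoms form a ring of five atoms.

What becomes of the triple bonds? C2-N3, a triple bond in the nitrile oxide, drops to a double bond as drawn. N5-C4, a triple bond in the nitrile, also drops to a double bond as drawn. The formal charges on N3 and O9 are gone.

What does the product bear? C2-N5 and O9-C4 close a new ring. This ring carries the acetyl group on C2 and the methyl-isopropyl amino group on C4, and O9 is bonded to N3 and C4.

Geometries from B3LYP-D3(BJ)/def2-SVP; on them electronic energies in the gas phase, barriers from the separated molecules. Between B3LYP-D3(BJ)/def2-SVP and B3LYP-D3(BJ)/def2-TZVP this step's barrier moves by +3.6 kcal/mol: from 5.6 kcal/mol to 9.2 kcal/mol. The 32 steps of its class computed alike show +2.8 kcal/mol in the median for that change, eight of ten between +1.9 kcal/mol and +3.6 kcal/mol: this step lies at the upper edge of that span. A next step of this class computed alike: its barrier at B3LYP-D3(BJ)/def2-SVP plus the class's median, give or take 0.9 kcal/mol, is what to expect at B3LYP-D3(BJ)/def2-TZVP: it held in eight of ten or more of these steps. For this step too the sum came within the allowance: 8.4 kcal/mol, 0.8 kcal/mol from its barrier at B3LYP-D3(BJ)/def2-TZVP; with nothing added the two barriers lie 3.6 kcal/mol apart; this step is itself among the 32 steps counted.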